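`Fc1cc(F)cc([C@H:7]2[CH2:2][CH:8]=[N:6]2)c1`

Read as drawn, the structures put one substituent on the reacting atoms, a difluorinated phenyl ring on C7, and hydrogen on the other carbons: `Fc1cc(F)cc([C@H:7]2[CH2:2][CH:8]=[N:6]2)c1>>Fc1cc(F)cc(/[CH:7]=[N:6]\[CH:8]=[CH2:2])c1`. The step drawn here, read from left to right, is a four-electron ring opening of a 1-azetine.

The reactant, `Fc1cc(F)cc([C@H:7]2[CH2:2][CH:8]=[N:6]2)c1`, is a four-membered ring of three carbon atoms and one nitrogen atom. Going round it from the carbon that bears the phenyl ring, the atoms are C7, C2, C8 and N6. C7 is a saturated ring carbon with one hydrogen and the phenyl ring, and it is drawn with a defined configuration, the one stereocentre of the molecule. C2 is a methylene group between C7 and C8. C8 carries one hydrogen and is doubly bonded to N6. N6 carries no hydrogen and no substituent beyond its two ring bonds. The carbon that bears the phenyl ring is therefore bonded to the nitrogen, and the ring's one double bond lies on the far side of that nitrogen. The two fluorine atoms stand on the phenyl ring, each meta to the carbon attached to C7, and neither is bonded to a reacting atom.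

Four bonds change in the step, and one of them is lost outright. C2-C7 breaks, and that single cut opens the ring. C8-N6 drops to a single bond. N6-C7 rises to a double bond. C2-C8 rises to a double bond.

The product, `[CH2:2]=[CH:8]/[N:6]=[CH:7]\c1cc(F)cc(F)c1`, is an open-chain imine with no ring beyond the phenyl ring. C7 now bears that ring and one hydrogen and is no longer a stereocentre, and C2 is the methylene end of a vinyl group on N6.

B3LYP-D3(BJ)/def2-SVP for energies, geometries and harmonic frequencies alike, an ideal gas at 298.15 K and 1 atm; in this class one molecule passes through the saddle point, and barriers count from the reactant at its lowest located minimum. Added here are the changes in zero-point energy and thermal enthalpy and the entropy term, which is minus the temperature times the change in entropy. In electronic energy 34.7 kcal/mol, in free energy 33.1 kcal/mol: this reaction's correction comes to -1.6 kcal/mol. 329 reactions counted for the class: a median correction of -1.6 kcal/mol, four in five between -2.4 kcal/mol and -1.1 kcal/mol; here it lies inside that range. Among these reactions a correction of -1.6 kcal/mol brought the electronic barrier to the one in free energy, within a margin of 0.8 kcal/mol, in at least four cases in five. Here: 34.7 kcal/mol less 1.6 kcal/mol leaves 33.1 kcal/mol, against 33.1 kcal/mol computed: 0.0 kcal/mol apart, inside the margin.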